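Two bonds are on the board: in `Clc1ccc(c(c1)[C@@H](c1c(cccc1)Cl)N)-n1c(C[N:1](C)C)nnc1C.O=C([CH2:5][Cl:4])NC>>O=C([CH2:5][N+:1](Cc1nnc(C)n1-c1ccc(cc1[C@@H](c1c(cccc1)Cl)N)Cl)(C)C)NC.[Cl-:4]` we make N1-C5 and we break C5-Cl4. The drawing shows a halide displacement at carbon by a tertiary amine. Let us stay with the drawing for a moment and read what sits around these atoms. N1 carries two methyl groups and a methylene group, and that methylene joins it to a five-membered ring with three nitrogens. C5 is a methylene carbon between Cl4 and the carbonyl carbon of the amide group. Elsewhere the substrate carries a primary amine on a stereocentre, and the drawing leaves that nitrogen untouched. Now the charges as drawn: both reactants are neutral, while on the right N1 bears a formal positive charge and Cl4 stands alone as chloride. So two neutral molecules give two ions.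

That leaves us with some open questions. How long are the two bonds at the saddle point, and how far has each changed? What angle do N1, C5 and Cl4 make there? Which partner gives electrons? And how high is the barrier?

Let us take the lengths. The saddle point has 2.07 Å for N1-C5 and 2.29 Å for C5-Cl4 in the transition structure. Beside those two we write a C5-Cl4 distance of 1.79 Å at the reactant end of the path and an N1-C5 distance of 1.50 Å at the path's end. What about the three reacting atoms? The computation gives an angle N1-C5-Cl4 of 170° in the transition state.

Now for how far each bond has changed, and here we note that GFN2-xTB gave charges and Wiberg bond orders. The optimised saddle point has a bond order of 0.32 for N1-C5 in the transition structure and a bond order of 0.53 for C5-Cl4.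

Which way does the charge go between the two partners? The substrate has given up charge at the transition state, and the chloroacetamide has taken up charge at the transition state.

Our last question is the height, and we write the convention on the board: values are gas-phase free energy (298 K and 1 atm, low modes treated after Grimme), counted from the isolated molecules, where nothing else is named. Structures and energies were obtained with a neural network potential named OrbMol v2. For this step we have a 33.9 kcal/mol barrier. The path began from a single initial conformer. The potential aims to copy ωB97M-V/def2-TZVPD.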